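The reactant `O[O:3][C:2](O)(O)[CH:9]=[CH2:5]` carries four groups on C2: two hydroxyl groups, the hydroperoxy group through O3, and the vinyl group through C9. C9 is doubly bonded to the terminal methylene carbon C5. O3 itself is bonded to C2 on one side and to the oxygen of the hydroperoxy group's own hydroxyl end on the other.

What must happen to reach `O[O:3][CH2:5][CH:9]=[C:2](O)O`? The bond C2-O3 breaks. The bond C5-O3 forms. In the vinyl unit C9-C5 drops to a single bond, and C2-C9 rises to a double bond. O3 thus travels from one end of a chain of three carbons to the other end, and the reacting atoms C2, C9, C5 and O3 form a ring of four atoms at the transition state.

What would one expect from the drawing alone? The forecaster reasoned that a shift of one oxygen atom across an allyl unit should be costly as a symmetric process. It thought that the two hydroxyl groups on C2 could push their lone pairs toward that carbon as O3 leaves, so that the departure of O3 should be eased. The cleavage was therefore expected to come before the making of the new bond at the methylene end. The forecaster pictured a single transition state whose path should show two stages, an ionisation followed by a recombination. It judged that the transition state should be central. The forecaster argued that separating charge in the gas phase should remain expensive, and it expected the barrier to stay considerable for that reason.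

Now the path itself, and two conventions come ahead of it. For the energies, unless something else is named, an energy here is an electronic energy at B3LYP-D3(BJ)/def2-SVP in the gas phase, and a barrier is counted from the minimum at the reactant end of the path. For the bonds, the bond orders are of Wiberg's kind, in the IAO basis.

Where do the two bonds of O3 stand on the way up? In the calculation, at 25% of the stretch of the path in which the bonds change the electronic energy at B3LYP-D3(BJ)/def2-SVP in the gas phase is 36.1 kcal/mol above the minimum at the reactant end of the path, with C5-O3 at 2.47 Å (bond order 0.09), C2-O3 at 1.86 Å (0.56).

The next thing to look at is the distance from O3 to the methylene carbon on the other side of the summit. There, at 75% of that stretch the energy is 45.6 kcal/mol, with C5-O3 at 1.94 Å (bond order 0.55), C2-O3 at 2.33 Å (0.15).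

Which of the two bonds moves first? The blind forecast that C2-O3 would change before C5-O3 along the path holds: along the path C2-O3 changes before C5-O3.

Is there a division of the path into parts? On the shape of the path, the forecast that the path would run in two stages does not hold: the path runs in one stage.

Where does the summit lie among the bond changes? The forecast that the transition state would be central holds: judged by how far the bond changes have come, the transition state is central.

How high is the summit? The path's top corresponds to a barrier of 48.2 kcal/mol in electronic energy above the minimum at the reactant end of the path at B3LYP-D3(BJ)/def2-SVP in the gas phase. A single-point energy on the same geometries yields a barrier of 53.8 kcal/mol in electronic energy above the minimum at the reactant end of the path at ωB97M-V/def2-TZVP//B3LYP-D3(BJ)/def2-SVP in the gas phase. As to the height, the blind forecast of 33.0 kcal/mol for the barrier in electronic energy above the minimum at the reactant end of the path at B3LYP-D3(BJ)/def2-SVP in the gas phase came out 15.2 kcal/mol too low.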